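The question is which bonds change in the step `C[C:9](=[CH2:2])[C:6](c1cccc(C#N)c1)=[N+:4]=[N-:1]>>C[C:9]1=[C:6](c2cccc(C#N)c2)[N:4]=[N:1][CH2:2]1` and how high its barrier is. C6 carries the diazo unit, with N4 bound to it and N1 at the end of the chain, and also a phenyl ring with a cyano group meta to C6. Next to it stands C9, which bears a methyl group and is doubly bonded to the terminal methylene carbon C2. The step drawn here, read from left to right, is a 1,5-electrocyclisation of a vinyldiazo compound to a 3H-pyrazole. In the reactant N4 bears a formal positive charge and N1 a formal negative charge, and the open chain of C2, C9, C6, N4 and N1 has C2 and N1 as its two ends. C2-N1 forms between these ends. C2-C9 and C6-N4 drop to single bonds, and C9-C6 rises to a double bond. The product `C[C:9]1=[C:6](c2cccc(C#N)c2)[N:4]=[N:1][CH2:2]1` holds a new five-membered ring of three carbon and two nitrogen atoms and carries no formal charges. C2 is now a ring methylene bound to N1 and C9.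

On geometries from B3LYP-D3(BJ)/def2-SVP throughout: electronic energies in the gas phase, with barriers from the reactant at its lowest located minimum. The barrier of this step: 24.0 kcal/mol at B3LYP/def2-SVP; 23.7 kcal/mol at B3LYP-D3(BJ)/def2-SVP; the move, -0.3 kcal/mol. The moves of 99 steps computed alike in its class have the median -0.3 kcal/mol; eight of ten are found in the span from -0.7 kcal/mol to 0.0 kcal/mol: this step lies inside that span. The class's median move is small, -0.3 kcal/mol, so it is the allowance that counts; for a next step computed alike, put the B3LYP-D3(BJ)/def2-SVP barrier at the B3LYP/def2-SVP barrier plus the class's median, allowance 0.4 kcal/mol: eight of ten or more of the steps counted came within the allowance. Left as it stands, this step's 24.0 kcal/mol at B3LYP/def2-SVP lies 0.3 kcal/mol from its barrier at B3LYP-D3(BJ)/def2-SVP; once the median is added the distance is 0.0 kcal/mol (the sum: 23.7 kcal/mol): within the allowance. This step is one of the 99 steps counted.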